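`CC[C:2](/[CH:5]=[N:7]/C1CCC1)=[N+:8]=[N-:3]`

The bond that has to be made is N7-N3, in `CC[C:2](/[CH:5]=[N:7]/C1CCC1)=[N+:8]=[N-:3]>>CC[c:2]1[cH:5][n:7](C2CCC2)[n:3][n:8]1`: the imine nitrogen N7 takes up the end nitrogen N3 of the diazo group. Nothing has to be broken outright, since every connection of the reactant stays and only bond orders change. Among those changes, C5-C2 gains double-bond character, and N7-C5 and C2-N8 each drop to a single bond. The product `CCc1cn(C2CCC2)nn1` carries a five-membered ring, with the ethyl group and the cyclobutyl group still in place.

As drawn, from left to right, this step is a ring closure of an alpha-diazoimine to a 1,2,3-triazole.

A careful reader asks what any quoted barrier stands on. What kind of energy is it, counted from where, at which level, and in which medium? And how high is the saddle point once those questions are settled?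

The setting, unless another is named: electronic energy, ωB97M-V/def2-TZVP//B3LYP-D3(BJ)/def2-SVP, the gas phase, with a barrier measured from the reactant at its lowest located minimum.

The closure of N7-N3 faces a barrier of 10.5 kcal/mol at ωB97M-V/def2-TZVP//B3LYP-D3(BJ)/def2-SVP in the gas phase, in electronic energy, above the reactant at its lowest located minimum.

Is that figure tied to its starting point? This is one molecule, with no partners to separate, yet the path has a reactant end of its own, and that end needs checking too. The same saddle point also carries a barrier of 9.1 kcal/mol at ωB97M-V/def2-TZVP//B3LYP-D3(BJ)/def2-SVP in the gas phase, in electronic energy, above the minimum at the reactant end of the path.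

Does the figure move when the same geometries go to other levels? Side by side, the barrier in electronic energy above the reactant at its lowest located minimum in the gas phase, always with the saddle point and the minima on both sides as optimised at B3LYP-D3(BJ)/def2-SVP, comes to 9.7 kcal/mol at B3LYP-D3(BJ)/def2-SVP, 10.3 kcal/mol at PBE0-D3(BJ)/def2-TZVP, 10.5 kcal/mol at ωB97X-D/6-311+G(d,p), 10.2 kcal/mol at ωB97X-D/def2-SVP and 10.5 kcal/mol at ωB97M-V/def2-TZVP.

What has to be known next is each shift against the level that made the geometries. Taking one comparison, in electronic energy in the gas phase, the change from B3LYP-D3(BJ)/def2-SVP to PBE0-D3(BJ)/def2-TZVP//B3LYP-D3(BJ)/def2-SVP moves the barrier, counted from the reactant at its lowest located minimum, by 0.6 kcal/mol: the two values count as about the same. For a second one, in electronic energy in the gas phase, the change from B3LYP-D3(BJ)/def2-SVP to ωB97X-D/6-311+G(d,p)//B3LYP-D3(BJ)/def2-SVP moves the barrier, counted from the reactant at its lowest located minimum, by 0.8 kcal/mol: the two values count as about the same. The third comparison stays with the small basis set, and there in electronic energy in the gas phase, the change from B3LYP-D3(BJ)/def2-SVP to ωB97X-D/def2-SVP//B3LYP-D3(BJ)/def2-SVP moves the barrier, counted from the reactant at its lowest located minimum, by 0.5 kcal/mol: the two values count as about the same.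

Does a continuum around the molecule change the count? With acetonitrile, at B3LYP-D3(BJ)/def2-SVP, in electronic energy, a conductor-like polarizable continuum model of acetonitrile in place of the gas phase moves the barrier, counted from the reactant at its lowest located minimum, by 0.0 kcal/mol: the two values count as about the same. Then, for a second model of that solvent, at B3LYP-D3(BJ)/def2-SVP, in electronic energy, the SMD (solvation model based on density) continuum model of acetonitrile in place of the gas phase moves the barrier, counted from the reactant at its lowest located minimum, by 0.6 kcal/mol: the two values count as about the same. Toluene is the other solvent tested, and there at B3LYP-D3(BJ)/def2-SVP, in electronic energy, a conductor-like polarizable continuum model of toluene in place of the gas phase moves the barrier, counted from the reactant at its lowest located minimum, by 0.1 kcal/mol: the two values count as about the same. For its second model, at B3LYP-D3(BJ)/def2-SVP, in electronic energy, the SMD (solvation model based on density) continuum model of toluene in place of the gas phase moves the barrier, counted from the reactant at its lowest located minimum, by 0.5 kcal/mol: the two values count as about the same.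

One question remains: where does the step lead?

The ring closure has a -24.8 kcal/mol reaction energy at B3LYP-D3(BJ)/def2-SVP in the gas phase, in electronic energy, between the minima at the two ends of the path.

The same closure shows a -29.4 kcal/mol reaction energy at ωB97M-V/def2-TZVP//B3LYP-D3(BJ)/def2-SVP in the gas phase, in electronic energy, between the minima at the two ends of the path.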